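The bonds at issue in `Cl[C:6]1=[C:1](c2ccccn2)[O:7][C:10](=[O:2])[C:9]1=[O:5]>>[O+:2]#[C-:10].Cl[C:6]([C:1](c1ccccn1)=[O:7])=[C:9]=[O:5]` are O7-C10 and C10-C9: both break. As drawn, from left to right, this step is a loss of carbon monoxide from a furan-2,3-dione to an alpha-oxoketene. The reactant, `Cl[C:6]1=[C:1](c2ccccn2)[O:7][C:10](=[O:2])[C:9]1=[O:5]`, holds a five-membered ring of four carbons and one oxygen, closed through C1, O7, C10, C9 and C6. C6 and C1 are joined by the one carbon-carbon double bond of this ring. C6 bears a chlorine atom. C1 bears a pyridine ring, attached through the carbon next to the pyridine nitrogen. O7 is the ring oxygen, bonded to C1 and to C10. C10 carries the carbonyl oxygen O2 outside the ring, and C9 carries the carbonyl oxygen O5, so the two carbonyl carbons stand side by side in the ring, with C10 between O7 and C9. The two breaking bonds are the two ring bonds of C10, so C10 and O2 leave as a separate molecule, `[O+:2]#[C-:10]`. C10-O2 rises to a triple bond, drawn with a formal negative charge on C10 and a formal positive charge on O2. No bond forms between atoms that were unbonded in the reactant. What remains of the ring opens to the chain of `Cl[C:6]([C:1](c1ccccn1)=[O:7])=[C:9]=[O:5]`. O7-C1 rises to a double bond, C6-C1 drops to a single bond, and C9-C6 rises to a double bond. C1 is now a ketone carbon bearing O7 and the pyridine ring, and C6 bears the chlorine atom between C1 and C9. C9 now has two double bonds, one to C6 and one to O5, the latter drawn double on both sides of the reaction. On geometries from B3LYP-D3(BJ)/def2-SVP throughout: electronic energies in the gas phase, with barriers from the reactant at its lowest located minimum. The barrier of this step: 34.8 kcal/mol at B3LYP-D3(BJ)/def2-SVP; 31.0 kcal/mol at B3LYP-D3(BJ)/def2-TZVP; the move, -3.8 kcal/mol. That move has a median of -3.4 kcal/mol in its class (219 steps computed alike) and runs from -4.3 kcal/mol to -2.9 kcal/mol in eight of ten: this step lies inside that span. What to allow for on a next step of this class computed alike: 0.9 kcal/mol around the barrier at B3LYP-D3(BJ)/def2-SVP with the class's median added, as in eight of ten or more of these steps. For this step too the sum came within the allowance: 31.4 kcal/mol, 0.4 kcal/mol from its barrier at B3LYP-D3(BJ)/def2-TZVP.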